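The reactant `[CH2:5]=[CH:2]CC(N)(N)[C:8](O)([OH:9])[OH:1]` carries three hydroxyl groups on one carbon, C8. Next to C8 stands a carbon with two amino groups, and a methylene group joins that carbon to C2 of the terminal alkene C2-C5. O1 and O9 are both hydroxyl oxygens on C8, and H1 sits on O1. In the product `[CH3:5][CH:2]([OH:9])CC(N)(N)[C:8](=[O:1])O`, C8 belongs to a carboxylic acid group, C2 bears a hydroxyl group, and C5 is a methyl carbon.

Which bonds must change to get from one drawing to the other? The labelled reaction is `NC(N)(C[CH:2]=[CH2:5])[C:8](O)([OH:9])[OH:1]>>NC(N)(C[CH:2]([OH:9])[CH3:5])[C:8](O)=[O:1]`. Two bonds form, C5-H1 and C2-O9. Two bonds break, O1-H1 and C8-O9. C8-O1 rises to a double bond, and C2-C5 drops to a single bond. The hydroxyl group O9 thus passes from C8 to the inner alkene carbon while H1 passes from O1 to the outer one.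

What shape does the saddle point take? At the transition state the reacting atoms form a ring of six atoms: O1, H1, C5, C2, O9 and C8.

How high is the barrier, and how does the number depend on the level at which the energy is evaluated? For what comes next, the level is B3LYP-D3(BJ)/def2-SVP in the gas phase and the energies are given in electronic energy, unless something else is named; a barrier is counted from the minimum at the reactant end of the path. The other levels are single points on the structures found there.

What does leaving out the dispersion term do? The calculation finds that, in electronic energy in the gas phase, the change from B3LYP-D3(BJ)/def2-SVP to B3LYP/def2-SVP//B3LYP-D3(BJ)/def2-SVP moves the barrier, counted from the minimum at the reactant end of the path, by 0.8 kcal/mol, which counts as about the same.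

What of the two levels with the triple-zeta basis set? For one of them, in electronic energy in the gas phase, the change from B3LYP-D3(BJ)/def2-SVP to M06-2X/def2-TZVP//B3LYP-D3(BJ)/def2-SVP raises the barrier, counted from the minimum at the reactant end of the path, by 8.0 kcal/mol. For the other, in electronic energy in the gas phase, the change from B3LYP-D3(BJ)/def2-SVP to ωB97M-V/def2-TZVP//B3LYP-D3(BJ)/def2-SVP raises the barrier, counted from the minimum at the reactant end of the path, by 3.7 kcal/mol.

What, then, are the barriers themselves? Computed in that way, keeping the structures of the saddle point and of the minima on both sides as B3LYP-D3(BJ)/def2-SVP gave them, the barrier in electronic energy above the minimum at the reactant end of the path in the gas phase is 48.9 kcal/mol at B3LYP-D3(BJ)/def2-SVP, 49.7 kcal/mol at B3LYP/def2-SVP, 56.9 kcal/mol at M06-2X/def2-TZVP and 52.5 kcal/mol at ωB97M-V/def2-TZVP.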